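Start with the groups at the reacting atoms in `O=C(c1ccc([C:8]#[N+:4][S-:2])cc1)C(F)(F)F.Cl[C:6]#[CH:3]>>O=C(c1ccc(-[c:8]2[n:4][s:2][c:6](Cl)[cH:3]2)cc1)C(F)(F)F`. The step drawn here, read from left to right, is a 1,3-dipolar cycloaddition of a nitrile sulfide to an alkyne. The nitrile sulfide is `O=C(c1ccc([C:8]#[N+:4][S-:2])cc1)C(F)(F)F`. Its C8 carries a benzene ring, and that ring bears a trifluoroacetyl group at the position para to C8. This group is a ketone carbonyl carrying a trifluoromethyl group, and it stands on the opposite side of the benzene ring from the reacting atoms. C8 is triply bonded to N4, which bears a formal plus charge. N4 is bonded to S2, which bears a formal minus charge and has no other neighbour. The alkyne is `Cl[C:6]#[CH:3]`: C6 carries a chlorine atom, C3 carries a hydrogen atom, and a triple bond joins the two carbons. The drawing pairs the ends of the two molecules in one particular way. C8-C3 forms, linking the aryl-bearing carbon of the nitrile sulfide to the hydrogen-bearing carbon of the alkyne. S2-C6 forms as well, linking sulfur to the chlorine-bearing carbon. With the new ring written in alternating bonds, C8-N4 drops to a double bond and C3-C6 drops to a double bond. The product is `O=C(c1ccc(-[c:8]2[n:4][s:2][c:6](Cl)[cH:3]2)cc1)C(F)(F)F`, an isothiazole: a five-membered ring that runs S2, N4, C8, C3, C6 and back to S2. Every barrier is taken from the separated molecules; one level serves throughout, B3LYP-D3(BJ)/def2-SVP, and the energies are electronic; nothing was optimised in a solvent model: the gas-phase geometries are kept, and the energy in such a model is computed on them as they are. This step has a barrier of 8.5 kcal/mol in the gas phase and one of 10.4 kcal/mol in a conductor-like polarizable continuum model of acetonitrile; that makes a shift of +1.9 kcal/mol. In the class as counted, 413 steps, eight of ten shifts lie from +1.9 kcal/mol to +3.8 kcal/mol, around a median of +2.5 kcal/mol; this step is one of the counted; it lies at the lower edge of that span. As for a further step of this class, add 2.5 kcal/mol to the value in the gas phase, and the result estimates that step's barrier in the conductor-like model of acetonitrile; the margin that goes with the estimate is 1.3 kcal/mol, the farthest that the span runs from its median; the margin is as wide as the shift scatters in the class and says nothing of a model's accuracy; the margin of this class is larger than half of its median shift (1.3 kcal/mol against 2.5 kcal/mol): in eight of ten counted steps the barrier shifts the same way, by +1.9 kcal/mol at one end and +3.8 kcal/mol at the other. With this step's own numbers the rule reads 8.5 kcal/mol plus 2.5 kcal/mol, or 11.0 kcal/mol; computed in the conductor-like model of acetonitrile, the barrier is 10.4 kcal/mol; the two lie 0.6 kcal/mol apart, inside the margin; had nothing been added, 1.9 kcal/mol would lie between the two.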